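Two bonds have to be made and none has to be broken outright, and the drawing on the board names them: `[CH:8]#[N+:9][CH2-:2].C/[CH:3]=[N:4]/c1ccccc1>>C[C@H:3]1[CH:8]=[N:9][CH2:2][N:4]1c1ccccc1`. C8-C3 is a new bond, and C2-N4 is a new bond in the same step. C3-N4, drawn double in the imine, drops to a single bond, and C8-N9, drawn triple in the ylide, drops to a double bond.

Let us read the partners atom by atom. In the ylide, C8 is the terminal carbon with its hydrogen, N9 carries the positive formal charge, and C2 is the methylene end with the negative formal charge. In the imine, C3 bears a methyl group and N4 bears a phenyl group. The product has a five-membered ring, with the methyl group still on C3 and the phenyl group still on N4. As drawn, from left to right, this step is a 1,3-dipolar cycloaddition of a nitrile ylide to an imine.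

Our structures for the saddle point and for the minima on both sides come from an optimisation at B3LYP-D3(BJ)/def2-SVP in the gas phase. Every other level on the board is a single point on those structures. So we have some questions to write up. How high is this one barrier at each level? How far apart do the numbers lie? What share of the picture belongs to the dispersion term?

What follows is electronic energy at B3LYP-D3(BJ)/def2-SVP in the gas phase wherever nothing else is named, with each barrier counted from the separated molecules. We begin with the level of the optimisation, where the calculation finds a barrier in electronic energy above the separated molecules at B3LYP-D3(BJ)/def2-SVP in the gas phase that comes to 2.3 kcal/mol. Next on the board we write a barrier in electronic energy above the separated molecules at B3LYP/def2-SVP//B3LYP-D3(BJ)/def2-SVP in the gas phase that comes to 10.3 kcal/mol. The third entry in this column is a barrier in electronic energy above the separated molecules at ωB97X-D/6-311+G(d,p)//B3LYP-D3(BJ)/def2-SVP in the gas phase that comes to 4.6 kcal/mol.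

Now we turn to the two ends of the step, the separated molecules and the product. The calculation yields a reaction energy of -64.1 kcal/mol in electronic energy between the separate, relaxed molecules of the two sides at B3LYP-D3(BJ)/def2-SVP in the gas phase. Beside it we put a reaction energy of -56.8 kcal/mol in electronic energy between the separate, relaxed molecules of the two sides at B3LYP/def2-SVP//B3LYP-D3(BJ)/def2-SVP in the gas phase. This column closes with a reaction energy of -68.8 kcal/mol in electronic energy between the separate, relaxed molecules of the two sides at ωB97X-D/6-311+G(d,p)//B3LYP-D3(BJ)/def2-SVP in the gas phase.

Back to the barrier column, and to the differences between its entries. What does the dispersion term do to this saddle point? At B3LYP-D3(BJ)/def2-SVP, in electronic energy, the D3(BJ) dispersion term lowers the barrier, counted from the separated molecules, by 8.0 kcal/mol. And what separates the third entry from the level of the optimisation? In electronic energy in the gas phase, the change from B3LYP-D3(BJ)/def2-SVP to ωB97X-D/6-311+G(d,p)//B3LYP-D3(BJ)/def2-SVP raises the barrier, counted from the separated molecules, by 2.3 kcal/mol.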